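Here is the problem as it is set. Two molecules, `O=C(O)O` and `CC=O`, join to one ring, `OC1(O)OCCO1`, in the step `O[C:3](O)=[O:4].[CH3:1][CH:5]=[O:2]>>O[C:3]1(O)[O:4][CH2:1][CH2:5][O:2]1`. How high is the barrier, and which of C5-H1 and C1-O4 is further along at the transition state? The convention for the answer: unless something else is named, an energy here is an electronic energy at B3LYP-D3/TZVP in the gas phase, and a barrier is counted from the separate reactants, each as the data set optimised it on its own. The energies are the RGD1 data set's own, at B3LYP-D3/TZVP; the set assigned the saddle point to this reaction with a trained classifier and reports no path followed from it at a DFT level; bond orders and charges are ours, at B3LYP-D3(BJ)/def2-SVP on the data set's geometries.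

We begin at the board with the drawn structures. In the reactants H1 sits on the methyl carbon C1, and C1 is bonded to the aldehyde carbon C5, which carries O2 by a double bond. In the other reactant C3 carries two hydroxyl groups and the doubly bonded O4. In the product the former H1 stands on C5, so C1-H1 breaks and C5-H1 forms. Two ring bonds come in as well: C1-O4 forms and C3-O2 forms. The product ring holds five atoms, C3, O4, C1, C5 and O2. With H1 counted, the reacting atoms at the saddle point make a ring of six. Each of the two carbonyl bonds, C3-O4 and C5-O2, drops to a single bond.

What would one say about the height from the structures alone? The forecaster mistook the methyl carbon, which is α to the aldehyde carbonyl, for an unactivated one, and reasoned that a hydrogen leaving it should be costly. On the same mistaken premise it reasoned that the methyl hydrogen would have no acidity to help, though such an α hydrogen is in fact weakly acidic. To the forecaster the aldehyde carbon would accept a hydrogen poorly unless its oxygen were already engaged with C3. The forecaster thought that the two hydroxyl groups should leave C3 a weak electrophile. It also expected a cramped arrangement if the hydrogen shift had to be aligned with both ring bonds. For this case the calculation gives a barrier of 61.4 kcal/mol in electronic energy at B3LYP-D3/TZVP in the gas phase (above the separate reactants, each as the data set optimised it on its own). On the height, the blind forecast of 57.0 kcal/mol for the barrier in electronic energy at B3LYP-D3/TZVP in the gas phase (above the separate reactants, each as the data set optimised it on its own) came out 4.4 kcal/mol too low.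

We look at the other side of the hill too. The calculation gives a reaction energy of 5.3 kcal/mol in electronic energy at B3LYP-D3/TZVP in the gas phase (between the molecules of the two sides, each as the data set optimised it on its own). For the back reaction it gives a reverse barrier of 56.1 kcal/mol in electronic energy at B3LYP-D3/TZVP in the gas phase (above the product as the data set optimised it on its own).

Now the shape of the saddle point. The forecaster expected the hydrogen transfer to be the more advanced event. It reasoned that C1 would become nucleophilic toward O4 only as its hydrogen departs, so that C1-O4 should still be a long contact; that polarity is probably mistaken, as the carbonyl oxygen O4 would be the nucleophile and C1 the electrophile. The forecaster pictured C1-H1 as stretched but not yet broken. The calculated geometry has 1.20 Å for C5-H1 and 2.00 Å for C1-O4 and 2.34 Å for C3-O2 and 1.73 Å for C1-H1 at the transition state. On the ring bond at C1, the forecast of 2.05 Å for C1-O4 came out 0.05 Å too long, which counts as a hit. On the hydrogen's old bond, the forecast of 1.38 Å for C1-H1 came out 0.35 Å too short.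

Lengths of unlike bonds are awkward to set side by side, and we turn to bond orders; by bond order is meant the Wiberg bond order in the IAO basis, by charge the IAO charge, at B3LYP-D3(BJ)/def2-SVP on the data set's geometries. For the two bonds that the problem asks about, the bond order of C5-H1 at the transition state, 0.67, is larger than that of C1-O4, 0.33. As shares of the change between reactant and product, C5-H1 has made 70% of its change in bond order at the transition state, and C1-O4 has made 34% of its change in bond order. The hydrogen's old bond tells its part as well: C1-H1 has made 79% of its change in bond order. The remaining ring bond completes the board: C3-O2 has made 17% of its change in bond order. Over the whole set, on average the four forming and breaking bonds stand at 50% of their change in bond order, and the saddle point is central.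

The answer: a barrier of 61.4 kcal/mol in electronic energy at B3LYP-D3/TZVP in the gas phase (above the separate reactants, each as the data set optimised it on its own); C5-H1 further along than C1-O4 at the transition state.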